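Student: If I am shown only the two drawn molecules, how high would I put the barrier of this ring closure, and how long would I make the two new bonds at the saddle point?

Tutor: Let me take you through what a forecaster did with exactly that question, seeing the structures and nothing computed. Its first thought was about the charged molecule. The forecaster judged it to be a very reactive species, and it thought, probably mistakenly, that the highest filled orbital would sit mainly on the methylene end; in a simple nitrile ylide like this one, that orbital is usually taken to be at least as large on the nitrile carbon. From its premise the forecaster reasoned that the main interaction should be donation from that methylene carbon into the triple bond of the other molecule. It reasoned that the bromine atom should pull down the empty orbital of the alkyne, and that the carbon bearing bromine should be the end that accepts electrons. The forecaster therefore expected the contact of the methylene carbon with the brominated carbon to be tight at the saddle point. The other contact joins the carbon that carries the tert-butyl group to the carbon that carries the methyl group, and the forecaster expected this contact to stay open wider. The forecaster reasoned that a reactive starting molecule and a strongly energy-releasing ring closure should put the saddle point near the start of the path. It expected stretched forming bonds there, and it guessed that the climb from the complex would be small.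

Now let us fix the names before we look at anything computed. In what follows, partner A is `[CH2-:3][N+:1]#[C:5]C(C)(C)C`, which bears N1, C3 and C5, and partner B is `C[C:7]#[C:6]Br`, which bears C6 and C7. Read the drawn structures with me. The bond C3-C6 forms, and the bond C5-C7 forms, so a five-membered ring closes. In that ring the nitrogen stands between the methylene carbon and the carbon with the tert-butyl group. The bromine and the methyl group end up on the two carbons of the ring's carbon-carbon double bond.

Geometry comes first in our walk through the calculation. At the optimised saddle point we meet C5-C7 measuring 2.59 Å at the transition state. On this distance, the forecast of 2.65 Å for C5-C7 came out 0.06 Å too long, which counts as a hit. The methylene contact is the next thing to look at, and the same structure has C3-C6 measuring 2.46 Å. The forecast of 2.20 Å for C3-C6 came out 0.26 Å too short. Setting the two side by side, C5-C7 at the transition state, 2.59 Å, is longer than C3-C6, 2.46 Å.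

Distances tell you where the atoms are; bond orders tell you how much bonding has set in. A word on definitions: the bond orders are of Wiberg's kind, in the IAO basis and the charges are IAO charges, at B3LYP-D3(BJ)/def2-SVP. By that count, the bond order of C5-C7 at the transition state, 0.17, and that of C3-C6, 0.19, are about the same. Expressed as progress, the two forming bonds have made 17% of their change in bond order on average at the transition state. The electrons have also begun to move between the molecules, and partner A has given up 0.14 e of charge at the transition state. As to where on the path this saddle point lies, the blind forecast that the transition state would be early holds: the transition state is early.

What remains is your question about the height of the climb. Before any energy, the convention: energies are given in electronic energy at ωB97M-V/def2-TZVP//B3LYP-D3(BJ)/def2-SVP in the gas phase, unless something else is named, and a barrier is counted from the complex of the two partners. The ring closure as a whole comes with a -95.0 kcal/mol reaction energy in electronic energy between the minima at the two ends of the path at ωB97M-V/def2-TZVP//B3LYP-D3(BJ)/def2-SVP in the gas phase. For the climb itself the calculation finds a barrier of 14.0 kcal/mol in electronic energy above the complex of the two partners at ωB97M-V/def2-TZVP//B3LYP-D3(BJ)/def2-SVP in the gas phase. The blind forecast of 8.0 kcal/mol for the barrier in electronic energy above the complex of the two partners at ωB97M-V/def2-TZVP//B3LYP-D3(BJ)/def2-SVP in the gas phase came out 6.0 kcal/mol too low.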